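Student: Which bonds have to be made and broken in `O=[C:5]([CH:3]=[N+:8]=[N-:2])[CH2:9]CC1CCCC1>>[N:2]#[N:8].O=[C:5]=[CH:3][CH2:9]CC1CCCC1`, and what do the two sides of that step come to?

Tutor: One bond has to be made, C9-C3, and two have to be broken, C9-C5 and C3-N8. As drawn, from left to right, this step is a Wolff rearrangement. The left side is a single molecule, `[N-:2]=[N+:8]=[CH:3][C:5](=O)[CH2:9]CC1CCCC1`, a diazo ketone. Its carbonyl carbon C5 holds the oxygen as well as C9 and C3. C3 is the diazo carbon: it carries one hydrogen and is drawn double-bonded to N8. N8 bears a formal positive charge, and the terminal atom N2 bears a formal negative charge. C9 is a methylene group that carries a cyclopentylmethyl group, that is, one further methylene ending in a five-membered carbon ring. The right side holds two molecules, each without formal charges. One is dinitrogen, `[N:2]#[N:8]`, built from N8 and N2 alone, and in it N8-N2 rises to a triple bond. The other is the ketene `O=[C:5]=[CH:3][CH2:9]CC1CCCC1`. In the ketene, C5-C3 rises to a double bond, and C3 carries the methylene C9 in the place of N8.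

In this class one molecule becomes two; for both reaction energies the reactant side's energy is taken off the product side's: a difference between the separate, relaxed molecules of the two sides; a single level serves throughout, B3LYP-D3(BJ)/def2-SVP in the gas phase, for geometries and harmonic frequencies too; 298.15 K, every species an ideal gas at 1 atm. The electronic reaction energy of this step, -21.5 kcal/mol, becomes -33.9 kcal/mol in free energy: the correction amounts to -12.4 kcal/mol. -10.6 kcal/mol is the entropy term by itself: splitting one molecule into two trades vibration for translation and rotation; the rest of the correction, -1.8 kcal/mol, is zero-point energy and thermal enthalpy. Whatever the class, over 8,144 computed steps in which one molecule becomes two, the largest with 24 non-hydrogen atoms, the corrections have their median at -15.1 kcal/mol; -17.1 kcal/mol to -13.3 kcal/mol holds four in five; for a step whose class is not counted, that gives: electronic reaction energy less 15.1 kcal/mol, margin 2.0 kcal/mol. That margin comes from the steps counted, most of which lose a small molecule, and does not hold for every class: many steps that split a molecule take off about 18 kcal/mol. For the 110 steps counted in this class alone the correction has a median of -12.7 kcal/mol and spans -13.3 kcal/mol to -12.1 kcal/mol in four cases of five; the step told here stands inside that range. Knowing the class sharpens the estimate: take 12.7 kcal/mol off the electronic reaction energy of a further step to reach the one in free energy, margin 0.6 kcal/mol, as far as that range reaches from the median; a margin here is on the correction alone, not on the reaction energy's own accuracy. For this step the coarser estimate is -36.6 kcal/mol, the computed value -33.9 kcal/mol: 2.7 kcal/mol away, outside the coarser rule's margin of 2.0 kcal/mol. By the class's rule the estimate is -21.5 kcal/mol less 12.7 kcal/mol, or -34.2 kcal/mol: a gap of 0.3 kcal/mol to the computed -33.9 kcal/mol, inside that rule's margin of 0.6 kcal/mol; the nearer estimate is the class's. This step's electronic reaction energy is better taken from ωB97M-V/def2-TZVP, which on the same geometries gives -32.4 kcal/mol.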